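`C[S@@:9](=O)[O:6][CH2:2][C:4]#[C:7]c1ccc(F)cc1`

Five atoms make up the ring in which the bonds change: S9, O6, C2, C4 and C7. I write the step out in full: `C[S@@:9](=O)[O:6][CH2:2][C:4]#[C:7]c1ccc(F)cc1>>C[S@@:9](=O)(=[O:6])[C:7](c1ccc(F)cc1)=[C:4]=[CH2:2]`.

As drawn, from left to right, this step is a [2,3] rearrangement of a propargyl sulfinate to an allenyl sulfone.

I start with the drawn bonds. C7-S9 forms. C2-O6 breaks. O6 stays on S9, and O6-S9 rises to a double bond. C4-C2 rises to a double bond as well. C7-C4 goes from triple to double as drawn. Now the neighbours. C7 carries the fluorophenyl ring. C2 is a methylene end. S9 holds a methyl group and a second oxygen.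

That gives me my questions. How long are the two changing bonds at the saddle point? Where on the path does it lie? How high is the climb, and where does the step end?

I go to the saddle point, a structure with a single imaginary frequency of 386i cm-1. The optimised geometry has lengths of 2.31 Å for C7-S9 and 1.89 Å for C2-O6 at the transition state.

Next I need a measure of progress. The bond orders are of Wiberg's kind, in the IAO basis and the charges are IAO charges, at B3LYP-D3(BJ)/def2-SVP. C7-S9 stands at 43% of its change in bond order at the transition state, and C2-O6 stands at 50% of its change in bond order. The two forming and breaking bonds have made 46% of their change in bond order on average. What about the carbon chain? Here I find a bond order of 1.40 for C4-C2 and a bond order of 2.23 for C7-C4.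

What happens to the charge on the sulfur and its oxygen? O6 carries a charge of -0.57 e on O6 at the reactant end of the path, then a charge of -0.71 e on O6 at the transition state. S9 carries a charge of 1.24 e on S9 at the reactant end of the path, then a charge of 1.49 e on S9 at the transition state.

I place the saddle point on the path. The saddle point is central, and the path has a single stage.

Now the climb. Barriers are counted from the minimum at the reactant end of the path; unless something else is named they are given in free energy (harmonic, 1 atm), in the gas phase, at PBE0-D3(BJ)/def2-TZVP//B3LYP-D3(BJ)/def2-SVP. The calculation gives a barrier of 26.8 kcal/mol in free energy (harmonic, 1 atm) above the minimum at the reactant end of the path at PBE0-D3(BJ)/def2-TZVP//B3LYP-D3(BJ)/def2-SVP in the gas phase.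

Last, the end of the step. Between the two ends I have a -14.7 kcal/mol reaction energy in free energy (harmonic, 1 atm) between the minima at the two ends of the path at PBE0-D3(BJ)/def2-TZVP//B3LYP-D3(BJ)/def2-SVP in the gas phase.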